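`C[N-:3][N+:5]#[C:7]C(F)(F)F.C1CC1[C:9]#[CH:8]`

A methyl group sits on N3 of the nitrile imine `C[N-:3][N+:5]#[C:7]C(F)(F)F` and a trifluoromethyl group sits on C7, with N5 between them and bonded to both. As drawn, N3 bears the formal negative charge, N5 bears the formal positive charge, and N5 and C7 share a triple bond. The other reactant, `C1CC1[C:9]#[CH:8]`, is a terminal alkyne: C9 carries a three-membered cyclopropyl ring, C8 carries a hydrogen atom, and a triple bond joins the two carbons. The reaction as drawn is `C[N-:3][N+:5]#[C:7]C(F)(F)F.C1CC1[C:9]#[CH:8]>>C[n:3]1[n:5][c:7](C(F)(F)F)[c:9](C2CC2)[cH:8]1`. N3 and C7 are the ends of a three-atom chain, and C9 and C8 are the ends of a triple bond, so bonds between these four end atoms can close a ring. The product is a pyrazole whose ring runs N3, N5, C7, C9, C8 and back to N3. C7-C9 forms and N3-C8 forms, both in the same step. The two ends of the alkyne differ, and the product as drawn links the cyclopropyl-bearing C9 to C7 and the hydrogen-bearing C8 to N3. The trifluoromethyl and cyclopropyl groups therefore stand on neighbouring ring carbons. C7-N5 and C9-C8, each triple as drawn in the reactants, are ring bonds of the product. N5 gains no new neighbour, and the formal charges on N3 and N5 are gone from the product as drawn. At the saddle point the reacting atoms form a ring of five atoms. No structure was relaxed in a solvent: each number there rests on single points at the gas-phase geometries and is set against the gas phase; energies are electronic, at B3LYP-D3(BJ)/def2-SVP, the barrier counted from the complex of the two partners; 0.5 kcal/mol or less counts as about the same. For this step the calculation finds a barrier of 10.2 kcal/mol in the gas phase. The cyclopropyl ring on C9 is intact in the product as drawn. In acetonitrile the conductor-like model raises the barrier by 1.2 kcal/mol and SMD raises it by 1.6 kcal/mol. In toluene the conductor-like model raises the barrier by 0.7 kcal/mol and SMD raises it by 1.1 kcal/mol. In the conductor-like model the barrier comes out about the same in acetonitrile and in toluene: 0.5 kcal/mol apart. The charges are IAO charges. The labelled atoms are N3, N5 and C7 of the nitrile imine and C9 and C8 of the alkyne; at them C7-C9 forms, N3-C8 forms, and N5-N3, C7-N5 and C9-C8 change their bond order. The labelled atoms bear 0.20 e less charge, whatever its sign, at the transition state than at the reactant end of the path. In every 100 steps computed alike whose labelled atoms bear over 0.10 e less charge, signs aside, at the transition state, acetonitrile in the conductor-like model lowers the barrier in 31, raises it in 33 and leaves it about the same in 36: this step belongs to the 33 with the higher barrier; in SMD acetonitrile raises this step's barrier.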